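`C[C:8]1=[C:9](C(F)(F)F)[C@H:11]2[C:7](C(F)(F)F)=[CH:1][C@@H:4]1[C:6](=O)[O:10]2>>O=[C:6]=[O:10].C[c:8]1[cH:4][cH:1][c:7](C(F)(F)F)[cH:11][c:9]1C(F)(F)F`

`CO[C:7]1=[CH:1][C@@H:4]2[C:6](=O)[O:10][C@H:11]1[C:9](C(F)(F)F)=[C:8]2C>>CO[c:7]1[cH:1][cH:4][c:8](C)[c:9](C(F)(F)F)[cH:11]1.O=[C:6]=[O:10]`

The two reactions shown share their class: either one, taken from left to right as drawn, is a retro-Diels-Alder loss of carbon dioxide from the bicyclic adduct of a 2-pyrone and an alkyne.

The trifluoromethyl member and the methoxy member share one left-hand skeleton, a bicycle with the bridgehead carbons C4 and C11. C4 is bonded to C8, C1 and C6; C11 is bonded to C9, C7 and O10. Three bridges link the bridgeheads: C8 and C9, joined by a double bond; C1 and C7, joined by a double bond; and the lactone link of C6 and O10, in which C6 also carries a carbonyl oxygen. In both members C8 bears a methyl group and C9 a trifluoromethyl group.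

The right-hand side of each reaction holds two molecules: carbon dioxide, built from C6, O10 and the carbonyl oxygen, and a substituted benzene with the ring atoms C1, C4, C7, C8, C9 and C11. Two bonds are gone there, C4-C6 and C11-O10. O10-C6 rises to a double bond. C4-C1, C4-C8, C7-C11 and C11-C9, single on the left, gain double-bond character in the benzene ring. C1-C7 and C8-C9, drawn double on the left, become bonds of that ring.

The one changed group stands on C7: a trifluoromethyl group in the trifluoromethyl member, a methoxy group in the methoxy member. On the left-hand side C7 is the direct neighbour of C11, an end of the breaking C11-O10 bond, and it reaches C4 through C1. On the right-hand side the group stands on the ring atom C7, between C1 and C11.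

Right-hand side less left-hand side, taken between the separate, relaxed molecules of the two sides: that is either member's reaction energy; lower means more negative or less positive, and a lower member is named only where the two differ by more than 1.0 kcal/mol; at neither level is a structure relaxed again: reactants and products stand as optimised at B3LYP-D3(BJ)/def2-SVP; the four reaction energies are electronic energies, computed for the gas phase.

The trifluoromethyl member has a reaction energy of -46.3 kcal/mol at B3LYP-D3(BJ)/def2-SVP, the methoxy member one of -44.2 kcal/mol; the trifluoromethyl member's reaction energy is the lower of the two, by 2.1 kcal/mol.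

At B3LYP-D3(BJ)/def2-TZVP the trifluoromethyl member shows a reaction energy of -51.7 kcal/mol, the methoxy member one of -49.2 kcal/mol, so that the trifluoromethyl member lies 2.5 kcal/mol lower.

On paper, the methoxy member's reaction forwards and the trifluoromethyl member's backwards add up to an exchange, whose energy is the methoxy member's reaction energy less the trifluoromethyl member's.

The shifts from B3LYP-D3(BJ)/def2-SVP to B3LYP-D3(BJ)/def2-TZVP are -5.4 kcal/mol (the trifluoromethyl member) and -5.0 kcal/mol (the methoxy member); that takes the difference from +2.1 kcal/mol to +2.5 kcal/mol: a change of 0.4 kcal/mol.

Within the class (326 counted pairs from 245 reactions), a pair's difference changes by a median of 0.3 kcal/mol, against 5.4 kcal/mol for a reaction energy alone, both as sizes; in eight pairs out of ten the change is 0.5 kcal/mol or less; a lower member is named at B3LYP-D3(BJ)/def2-SVP in 247 pairs; at B3LYP-D3(BJ)/def2-TZVP that member stays lower in 228, gives way in none, and the call is too close in 19; that count includes this pair.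

For one more pair from the class, take the difference at B3LYP-D3(BJ)/def2-TZVP to be its value at B3LYP-D3(BJ)/def2-SVP: within 0.5 kcal/mol of that value eight times out of ten; the lower member stays the lower in 228 of 247 pairs that can be ranked; one reaction energy alone shifts by 5.4 kcal/mol in the median, at least double the 0.3 kcal/mol of a difference; the counts compare one setting with the other and give no verdict on either level.

Carried over unchanged, this pair's difference would be off by 0.4 kcal/mol, within the 0.5 kcal/mol allowed; the trifluoromethyl member stays the lower member, at B3LYP-D3(BJ)/def2-SVP and at B3LYP-D3(BJ)/def2-TZVP.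

How often such an estimate holds was counted on some computed cases of the class; for further cases it may hold less often.

On the same geometries the more reliable ωB97M-V/def2-TZVP gives reaction energies of -43.1 kcal/mol for the trifluoromethyl member and -40.4 kcal/mol for the methoxy member.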